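Which bonds change at the reacting atoms in `COC(=O)C[C@@:9]1([Cl:7])[N:8]=[N:1]1>>COC(=O)C[C:9][Cl:7].[N:8]#[N:1]`, and what barrier does this step carry? C9, the ring carbon of the reactant `COC(=O)C[C:9]1([Cl:7])[N:8]=[N:1]1`, bears Cl7 and a methylene group, and that methylene group is joined to the carbonyl carbon of a methyl ester. N8 and N1, the other two reacting atoms of the ring, are bonded to C9 and to each other and carry nothing else. As drawn, from left to right, this step is a loss of dinitrogen from a diazirine to a carbene. The reactant holds a three-membered ring of one carbon and two nitrogen atoms, with a double bond between the two nitrogens. C9 has four single bonds: two into the ring, one to chlorine and one to the methylene carbon. The molecule is neutral, and no atom is drawn with a formal charge. Two bonds break in the step: C9-N8 and C9-N1. No bond forms as drawn. N8-N1, a double bond in the ring, is drawn as a triple bond on the right, and this pair of atoms is now the free molecule `N#N`. The other product, the carbene `COC(=O)C[C:9][Cl:7]`, has no ring: C9 now bears two substituents, Cl7 and the methylene group, and no nitrogen. The ester group, its methoxy end and the methylene carbon carry no labels, and none of their bonds changes. One molecule on the left gives two on the right, both neutral as drawn. Counted from the reactant at its lowest located minimum; in this class one molecule passes through the saddle point; all at B3LYP-D3(BJ)/def2-SVP in the gas phase, the geometries and harmonic frequencies too. The energy that vibrations keep at absolute zero, the zero-point energy, differs between starting point and saddle point: that difference is added. A correction of -2.3 kcal/mol leads from 35.0 kcal/mol in electronic energy to 32.7 kcal/mol with zero-point energy. Four in five of 53 counted reactions of the class show a correction from -2.4 kcal/mol to -1.7 kcal/mol, median -2.0 kcal/mol. For a further reaction of the class: its electronic barrier less 2.0 kcal/mol, margin 0.4 kcal/mol: enough in at least four of five counted reactions. Here: 35.0 kcal/mol less 2.0 kcal/mol leaves 33.0 kcal/mol, against 32.7 kcal/mol computed: 0.3 kcal/mol apart, inside the margin.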